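`C[C:6]#[N+:5][S-:9].C1CC[C:8](=[O:1])C1>>C[C:6]1=[N:5][S:9][C:8]2(CCCC2)[O:1]1`

`FC(F)[C:6]#[N+:5][S-:9].C1CC[C:8](=[O:1])C1>>FC(F)[C:6]1=[N:5][S:9][C:8]2(CCCC2)[O:1]1`

Taken from left to right as drawn, the one reaction is a 1,3-dipolar cycloaddition of a nitrile sulfide to a carbonyl group and so is the other.

The methyl member and the difluoromethyl member both start from the same ketone, cyclopentanone, and their reacting atoms carry the same labels. On the left-hand side of each stands that ketone, with carbonyl carbon C8 and carbonyl oxygen O1, beside a nitrile sulfide: a chain of C6, N5 and S9, with a triple bond from C6 to N5, a formal plus charge on N5 and a formal minus charge on S9. On the right-hand side of each stands one neutral molecule. It holds a new five-membered ring with one nitrogen, one sulfur, one oxygen and two carbons. That ring runs C6, N5, S9, C8, O1 and back to C6, and C8 also belongs to the carbon ring of the ketone. Two bonds form: C6-O1 and S9-C8 are the new bonds. C6-N5 is triple on the left and double on the right, and O1-C8 drops to a single bond. The formal charges are gone. The one group that changes stands on C6: a methyl group in the methyl member, a difluoromethyl group in the difluoromethyl member. On both sides it sits directly on C6, an atom whose bonds change.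

Lower means further towards the negative; at 1.0 kcal/mol or less apart, two reaction energies are too close to call; right-hand side less left-hand side, taken between the separate, relaxed molecules of the two sides: that is either member's reaction energy; the level B3LYP-D3(BJ)/def2-SVP and the gas phase are common to the four reaction energies; reactants and products keep the structures optimised at B3LYP-D3(BJ)/def2-SVP, where their harmonic frequencies are computed as well; in the free energies the temperature is 298.15 K and each molecule is an ideal gas at 1 atm; where two molecules become one, the free motion of two is traded for vibration in one, and the entropy so lost puts the reaction energy in free energy above the electronic one.

In electronic energy, -30.0 kcal/mol is computed as the reaction energy of the methyl member, -35.1 kcal/mol as that of the difluoromethyl member; the difluoromethyl member's reaction energy is the lower of the two, by 5.1 kcal/mol.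

Taken in free energy, the reaction energy is -14.6 kcal/mol in the methyl member's case and -18.3 kcal/mol in the difluoromethyl member's: a difference of 3.7 kcal/mol, and the difluoromethyl member lies lower.

Run the difluoromethyl member's reaction forwards and the methyl member's backwards, on paper: the energy of that exchange is the difluoromethyl member's reaction energy less the methyl member's.

The shifts from electronic energy to free energy are +15.4 kcal/mol (the methyl member) and +16.8 kcal/mol (the difluoromethyl member); the difference reads -5.1 kcal/mol in electronic energy and -3.7 kcal/mol in free energy and so changes by 1.4 kcal/mol.

In this class, where 38 pairs of 36 reactions are counted, one reaction energy shifts by 16.7 kcal/mol and a pair's difference by 0.9 kcal/mol (median sizes); in eight pairs out of ten the difference changes by 1.1 kcal/mol at most; ranking is possible in electronic energy for 31 pairs: in free energy the ranking comes out the same in 30, opposite in none, too close to call in 1; this pair is part of that count.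

For a pair of the class that was not counted, no correction is applied: the difference in electronic energy is taken over in free energy, and eight times out of ten that misses by 1.1 kcal/mol or less; the lower member stays the lower in 30 of 31 pairs that can be ranked; for a single reaction energy the median shift is 16.7 kcal/mol, two times the difference's 0.9 kcal/mol or more; the counts compare one setting with the other and give no verdict on the harmonic treatment.

Carried over unchanged, this pair's difference would be off by 1.4 kcal/mol, outside the 1.1 kcal/mol allowed; in electronic energy as in free energy, the lower reaction energy belongs to the difluoromethyl member.

How often such an estimate holds was counted on some computed cases of the class; for further cases it may hold less often.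

The electronic reaction energies are better taken from ωB97M-V/def2-TZVP, which on the same geometries gives -36.9 kcal/mol for the methyl member and -43.7 kcal/mol for the difluoromethyl member.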